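`C[c:2]1[n:8][n:5][n:7](-c2cccc(-c3cc(F)cc(F)c3)c2)[n:1]1`

What happens to the bonds in this step, and what barrier should I allow for on the next one of its kind?

The bonds to look at are C2-N8, N7-N5, C2-N1 and N5-N8, in this reaction: `C[c:2]1[n:8][n:5][n:7](-c2cccc(-c3cc(F)cc(F)c3)c2)[n:1]1>>C[C:2]#[N+:1][N-:7]c1cccc(-c2cc(F)cc(F)c2)c1.[N:8]#[N:5]`. As drawn, from left to right, this step is a loss of dinitrogen from a 2,5-disubstituted tetrazole to a nitrile imine.

Start with the reactant. It has one five-membered ring, which runs through C2, N8, N5, N7 and N1, and the bond from N1 back to C2 closes it. C2 is the one carbon in that ring and bears a methyl group. N7 bears the aryl group, a phenyl ring that carries a difluorophenyl ring at the position meta to N7. The two fluorines on that outer ring stand meta to each other. N8, N5 and N1 bear no substituent.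

Two bonds must break: C2-N8 and N7-N5. Both are ring bonds, and losing them opens the ring and removes the pair N8 and N5. No new bond arises between atoms that were unbonded in the reactant: C2-N1 and N5-N8 are ring bonds already. N1 and N7 stay bonded, and neither substituent leaves its atom.

Two molecules come out. N8 and N5 leave as dinitrogen, with N5-N8 drawn as a triple bond. The other product is an open chain in which C2-N1 is drawn as a triple bond, N1 carries a formal positive charge, and N7 carries a formal negative charge.

The geometries come from B3LYP-D3(BJ)/def2-SVP; the barriers, electronic energies in the gas phase, count from the minimum at the reactant end of the path. At B3LYP-D3(BJ)/def2-SVP this step's barrier is 38.8 kcal/mol, at B3LYP-D3(BJ)/def2-TZVP 35.4 kcal/mol: a move by -3.4 kcal/mol. That move has a median of -3.4 kcal/mol in its class (40 steps computed alike) and runs from -3.6 kcal/mol to -3.3 kcal/mol in eight of ten: this step lies inside that span. What to allow for on a next step of this class computed alike: 0.2 kcal/mol around the barrier at B3LYP-D3(BJ)/def2-SVP with the class's median added, as in eight of ten or more of these steps. Held against this step: the sum, 35.4 kcal/mol, lies 0.0 kcal/mol from the barrier at B3LYP-D3(BJ)/def2-TZVP, 35.4 kcal/mol: inside the allowance.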